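In the step `C[c:10]1[n:6][n:7][cH:2][n:9][n:11]1.CS(=O)(=O)/[CH:1]=[CH:8]/C>>CS(=O)(=O)[C@@H:1]1[C@:10]2(C)[N:6]=[N:7][C@@H:2]([N:9]=[N:11]2)[C@H:8]1C`, the drawing places a methyl group on C10, a hydrogen on C2, a methylsulfonyl group on C1 and a methyl group on C8. The step drawn here, read from left to right, is a Diels-Alder reaction of an azine with an alkene. The azine is a tetrazine, a six-membered ring that runs C10, N6, N7, C2, N9, N11 and holds four nitrogen atoms. The alkene is a sulfone with a trans double bond between C1 and C8. On the product side, C10-C1 forms between the ring carbon bearing methyl and the alkene carbon bearing the sulfonyl group, and C2-C8 forms between the ring carbon bearing hydrogen and the alkene carbon bearing methyl. C1-C8 drops to a single bond. In the former ring, C10-N6, C10-N11, N7-C2 and N9-C2 each drop to a single bond, while N6-N7 and N11-N9 each rise to a double bond. The product is a bicycle with C10 and C2 as its bridgeheads, linked by three bridges of two atoms each. Its drawing gives a defined configuration at C1, C2, C8 and C10. No pair of bonded atoms comes apart, and the product holds every atom of both reactants. All energies are electronic energies in the gas phase; reaction energies are differences between the separate, relaxed molecules of the two sides; the geometries come from B3LYP-D3(BJ)/def2-SVP and stay the same at both levels. This step's reaction energy is -24.2 kcal/mol at B3LYP-D3(BJ)/def2-SVP and -24.0 kcal/mol at ωB97M-V/def2-TZVP: the reaction energy shifts by +0.2 kcal/mol. Over 586 counted steps of this class, the median shift is -3.8 kcal/mol, with eight of ten between -5.1 kcal/mol and -2.7 kcal/mol; this step, one of those counted, lies over that span. On a further step of the class, the reaction energy at ωB97M-V/def2-TZVP is estimated as the one at B3LYP-D3(BJ)/def2-SVP less 3.8 kcal/mol, with a margin of 1.3 kcal/mol, as far as that span reaches from the median; such a margin covers the move from one level to the other and says nothing of the error left at the second. On this step: -24.2 kcal/mol less 3.8 kcal/mol gives -28.0 kcal/mol; at ωB97M-V/def2-TZVP the calculation gives -24.0 kcal/mol; the difference, 4.0 kcal/mol, is outside the margin.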